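`C[S:5]C.N#Cc1ccc([CH2:3][F:8])cc1`

Let me read the structures. C3 is a methylene carbon. It carries F8, two hydrogens and a benzene ring. On that ring, para to C3, sits a cyano group. S5 carries two methyl groups and has no formal charge. Here is the step as drawn: `C[S:5]C.N#Cc1ccc([CH2:3][F:8])cc1>>C[S+:5](C)[CH2:3]c1ccc(C#N)cc1.[F-:8]`. Two bonds change. S5-C3 forms. C3-F8 breaks. On the right side F8 stands alone as fluoride. On the right side S5 has three carbons on it and a formal positive charge. As drawn, from left to right, this step is a bimolecular alkylation of a sulfide by an alkyl halide to a sulfonium salt.

Now what one would expect from this. The forecaster pictured a single transition state at C3, with no intermediate between the encounter complex and the ion pair. It concluded that the path would run in one stage. The forecaster reasoned that fluoride was a poor leaving group because the carbon-fluorine bond was strong and short. It expected C3-F8 to stretch before S5-C3 was well formed, so the bond-breaking change should lead along the path. The forecaster argued that the para cyano group would disfavor positive charge at C3. It inferred that this would shift the transition state toward the product side. A late transition state was expected. The forecaster reasoned that the barrier would be governed by a strong carbon-fluorine bond cleaved by a neutral and moderate nucleophile. It assumed that the electron-poor ring would offer little stabilization.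

With that on the table, I turn to the calculation and walk the path. The level is B3LYP-D3(BJ)/ma-def2-SVP (with p functions on hydrogen) in a conductor-like polarizable continuum model of acetonitrile and the energies are given in electronic energy, unless something else is named; a barrier is counted from the complex of the two partners; the geometries were optimised in that medium too. By bond order is meant the Wiberg bond order in the IAO basis, by charge the IAO charge.

I watch C3 and its two neighbours, S5 and F8. At 6% of the stretch of the path in which the bonds change the electronic energy at B3LYP-D3(BJ)/ma-def2-SVP (with p functions on hydrogen) in a conductor-like polarizable continuum model of acetonitrile is 7.6 kcal/mol above the complex of the two partners, with S5-C3 at 2.81 Å (bond order 0.06), C3-F8 at 1.51 Å (0.75).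

Where does the transition state lie? The transition state comes at 58% of the stretch of the path in which the bonds change. The blind forecast that the transition state would be late holds: judged by how far the bond changes have come, the transition state is late.

Then the shape of the path. The forecast that the path would run in one stage holds: the path runs in one stage.

I need the height of the crest. For it the calculation gives a 24.7 kcal/mol barrier in electronic energy above the complex of the two partners at B3LYP-D3(BJ)/ma-def2-SVP (with p functions on hydrogen) in a conductor-like polarizable continuum model of acetonitrile. Beside it stands a 33.9 kcal/mol barrier in electronic energy above the complex of the two partners at ωB97M-V/def2-TZVP//B3LYP-D3(BJ)/ma-def2-SVP (with p functions on hydrogen) in a conductor-like polarizable continuum model of acetonitrile. The blind forecast of 30.0 kcal/mol for the barrier in electronic energy above the complex of the two partners at B3LYP-D3(BJ)/ma-def2-SVP (with p functions on hydrogen) in a conductor-like polarizable continuum model of acetonitrile lies 5.3 kcal/mol over the calculated value.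

Now the sequence. The blind forecast that C3-F8 would change before S5-C3 along the path has the numbers leaning in its favour: the bond orders put C3-F8 ahead, though not by enough on every measure for a firm call.

I go back to S5, C3 and F8. At 75% of the stretch of the path in which the bonds change the electronic energy at B3LYP-D3(BJ)/ma-def2-SVP (with p functions on hydrogen) in a conductor-like polarizable continuum model of acetonitrile is 23.0 kcal/mol above the complex of the two partners, with S5-C3 at 2.20 Å (bond order 0.65), C3-F8 at 2.23 Å (0.13).

At 75% of that stretch the path is not yet at its end: the energy there lies 15.2 kcal/mol above the minimum at the product end of the path. The calculation puts the step at a 7.8 kcal/mol reaction energy in electronic energy between the minima at the two ends of the path at B3LYP-D3(BJ)/ma-def2-SVP (with p functions on hydrogen) in a conductor-like polarizable continuum model of acetonitrile.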